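Question: for the step `CC(C)(C)[CH:2]=[N+:9]=[N-:3].C[C:6]#[C:1]c1ncco1>>CC(C)(C)[C@H:2]1[N:9]=[N:3][C:6](C)=[C:1]1c1ncco1`, how high is the barrier of this one saddle point at each of four levels of theory, and what does each change of level do to it?

Two new bonds have to be made, C2-C1 and N3-C6, and no bond as drawn breaks outright. C2-N9 drops to a single bond. C1-C6, triple in the alkyne, is a double bond in the product. C2 is the diazo carbon and carries a hydrogen and the tert-butyl group. N9 is the middle nitrogen, with the formal positive charge, and N3 is the end nitrogen, with the formal negative charge. The alkyne brings two carbons: C1 with the oxazole ring and C6 with the methyl group. C2 is bonded to C1 in the product and N3 to C6, so a five-membered ring closes through C2, N9, N3, C6 and C1.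

As drawn, from left to right, this step is a 1,3-dipolar cycloaddition of a diazo compound to an alkyne.

At the saddle point the reacting atoms form a ring of five atoms. That saddle point and the minima on both sides were optimised at B3LYP-D3(BJ)/def2-SVP, and every other level is a single point on those geometries. What does each change of level do to the barrier? How high does the barrier stand at each level? And what reaction energy does each level give?

What follows is electronic energy at B3LYP-D3(BJ)/def2-SVP in the gas phase, with each barrier counted from the complex of the two partners, wherever nothing else is named.

The names of the levels give an order for the answer: the level named after the functional of the geometry's own level stands first, then come the two levels that share one basis set. For the first, in electronic energy in the gas phase, the change from B3LYP-D3(BJ)/def2-SVP to B3LYP/6-31G(d)//B3LYP-D3(BJ)/def2-SVP raises the barrier, counted from the complex of the two partners, by 1.3 kcal/mol (this shift includes the effect of dropping the dispersion correction). For the second, in electronic energy in the gas phase, the change from B3LYP-D3(BJ)/def2-SVP to ωB97M-V/def2-TZVP//B3LYP-D3(BJ)/def2-SVP moves the barrier, counted from the complex of the two partners, by 0.6 kcal/mol: the two values count as about the same. For the third, in electronic energy in the gas phase, the change from B3LYP-D3(BJ)/def2-SVP to ωB97X-D/def2-TZVP//B3LYP-D3(BJ)/def2-SVP raises the barrier, counted from the complex of the two partners, by 3.0 kcal/mol.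

Now the barriers themselves, starting from the geometry's own level and keeping that order. On the geometries optimised at B3LYP-D3(BJ)/def2-SVP, the saddle point's and those of the minima on both sides, the barrier in electronic energy above the complex of the two partners in the gas phase comes to 17.0 kcal/mol at B3LYP-D3(BJ)/def2-SVP, 18.3 kcal/mol at B3LYP/6-31G(d), 17.6 kcal/mol at ωB97M-V/def2-TZVP and 20.0 kcal/mol at ωB97X-D/def2-TZVP.

The last question concerns the energy between the two ends of the path, taken in the same order. The calculation arrives at a -51.3 kcal/mol reaction energy at B3LYP-D3(BJ)/def2-SVP in the gas phase, in electronic energy, between the minima at the two ends of the path. Behind it stands a -51.2 kcal/mol reaction energy at B3LYP/6-31G(d)//B3LYP-D3(BJ)/def2-SVP in the gas phase, in electronic energy, between the minima at the two ends of the path. Then comes a -55.8 kcal/mol reaction energy at ωB97M-V/def2-TZVP//B3LYP-D3(BJ)/def2-SVP in the gas phase, in electronic energy, between the minima at the two ends of the path. The series closes with a -53.7 kcal/mol reaction energy at ωB97X-D/def2-TZVP//B3LYP-D3(BJ)/def2-SVP in the gas phase, in electronic energy, between the minima at the two ends of the path.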